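As drawn, the dipole `C[C:6]#[N+:8][O-:1]` is a linear chain of three reacting atoms: C6 carries a methyl group, N8 bears the formal positive charge, and O1 bears the formal negative charge and has no substituent. The alkene `C[C:4](C)=[CH2:5]` is unsymmetrical. C4 holds two methyl groups, while C5 is a plain methylene end. Each terminus of the dipole must bond to one alkene carbon, and a ring of five atoms closes either way.

The fork lies in the pairing. On the substituted carbon at oxygen path, C6-C5 forms and O1-C4 forms, which gives `C[C:6]1=[N:8][O:1][C:4](C)(C)[CH2:5]1`, with both methyl groups on the ring carbon next to oxygen. On the substituted carbon at carbon path, C6-C4 forms and O1-C5 forms, which gives `C[C:6]1=[N:8][O:1][CH2:5][C:4]1(C)C`, where the carbon with the two methyl groups sits beside the methyl-bearing C6. In both products C6-N8 drops to a double bond and the alkene bond between C4 and C5 drops to a single bond.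

A forecaster who saw only the structures gave two arguments. The forecaster reasoned that C6 is the electrophilic terminus of the dipole and that C5 should carry the greater share of the alkene's filled orbital, so that these two atoms should pair. The forecaster argued that joining C4 to C6 would press two methyl groups against a carbon that already holds one, whereas the bare oxygen should tolerate the substituted carbon with ease. The forecaster judged that the substituted carbon at oxygen path would have the lower barrier, and it expected a clear though not extreme gap.

A convention for the energies comes before anything else: unless something else is named, an energy here is an electronic energy at ωB97M-V/def2-TZVP on geometries from B3LYP-D3(BJ)/def2-SVP in the gas phase, and a barrier is counted from the separated molecules. The blind forecast that the substituted carbon at oxygen path would have the lower barrier holds: the barrier in electronic energy above the separated molecules at ωB97M-V/def2-TZVP//B3LYP-D3(BJ)/def2-SVP in the gas phase on the substituted carbon at oxygen path, 13.8 kcal/mol, is lower than that on the substituted carbon at carbon path, 18.7 kcal/mol. As for the size of the difference between the two paths, the blind forecast of 3.5 kcal/mol for the gap by which the substituted carbon at oxygen path would lie below the other, both barriers taken in electronic energy above the separated molecules at ωB97M-V/def2-TZVP//B3LYP-D3(BJ)/def2-SVP in the gas phase, came out 1.4 kcal/mol too small, which counts as a hit.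

The geometries of the two saddle points come next. In each of them the reacting atoms form a ring of five atoms. The optimised structure has C6-C5 at 2.21 Å and O1-C4 at 2.42 Å at the transition state of the substituted carbon at oxygen path. Its counterpart shows C6-C4 at 2.23 Å and O1-C5 at 2.27 Å at the transition state of the substituted carbon at carbon path. With respect to position along the reaction coordinate, the transition state is early in both paths.

From the common zero of the two separated molecules, the calculation finds that the barrier in electronic energy above the separated molecules at ωB97M-V/def2-TZVP//B3LYP-D3(BJ)/def2-SVP in the gas phase of the substituted carbon at oxygen path lies 4.9 kcal/mol below that of the substituted carbon at carbon path. In terms of these two barriers, the substituted carbon at oxygen path is favoured over the substituted carbon at carbon path, of the paths computed. The geometry's own level can be consulted as well, and there the barrier in electronic energy above the separated molecules at B3LYP-D3(BJ)/def2-SVP in the gas phase on the substituted carbon at carbon path, 14.1 kcal/mol, is higher than that on the substituted carbon at oxygen path, 9.4 kcal/mol. The product side is a separate question, and for it the reaction energy in electronic energy between the separate, relaxed molecules of the two sides at ωB97M-V/def2-TZVP//B3LYP-D3(BJ)/def2-SVP in the gas phase on the substituted carbon at oxygen path, -51.0 kcal/mol, is lower than that on the substituted carbon at carbon path, -46.4 kcal/mol.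

What sets the two transition states apart electronically is read from the atomic charges, for which charges are IAO charges and bond orders are Wiberg bond orders in the IAO basis, at B3LYP-D3(BJ)/def2-SVP. At the dipole carbon, the charge on C6 at the transition state of the substituted carbon at carbon path, 0.02 e, and that at the transition state of the substituted carbon at oxygen path, 0.04 e, are about the same. At the alkene, the saddle point has C5 with a charge of -0.33 e at the transition state of the substituted carbon at oxygen path and C4 with a charge of 0.08 e. The corresponding atoms appear as C5 with a charge of -0.25 e at the transition state of the substituted carbon at carbon path and C4 with a charge of 0.01 e. At the oxygen terminus, the charge on O1 at the transition state of the substituted carbon at carbon path, -0.32 e, is more positive than that at the transition state of the substituted carbon at oxygen path, -0.36 e. Does the charge on O1 go along with the barrier in this pair?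

In this pair the lower barrier in electronic energy above the separated molecules at ωB97M-V/def2-TZVP//B3LYP-D3(BJ)/def2-SVP in the gas phase goes with the more negative charge on O1 at the transition state.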